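`Cl[C:1]#[N+:7][N-:2]c1ccccc1.C[C:3]#[C:6]C(F)(F)F`

Let us put the bonds on the board, by their labels. C1-C6 forms and N2-C3 forms; those are the two new bonds. The partners are `Cl[C:1]#[N+:7][N-:2]c1ccccc1` and `C[C:3]#[C:6]C(F)(F)F`, and what we want to reach is `C[c:3]1[n:2](-c2ccccc2)[n:7][c:1](Cl)[c:6]1C(F)(F)F`.

We read the drawings. In the three-atom partner, C1 carries the chlorine and is drawn with a triple bond to N7, N7 carries the formal positive charge, and N2 carries the formal negative charge and the phenyl ring. In the alkyne, C3 bears the methyl group and C6 bears the trifluoromethyl group. The chlorine-bearing carbon is joined to the carbon with the trifluoromethyl group, and the phenyl-bearing nitrogen to the carbon with the methyl group. The ring that closes runs through C1, N7, N2, C3 and C6, five atoms as drawn in the product.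

What is open? Where on the path does the transition state lie? How high is the climb to it? And how do the two new bonds stand at the points we visit?

To talk about how far a bond has come we need a convention: charges are IAO charges and bond orders are Wiberg bond orders in the IAO basis. For the energies we need one as well: unless something else is named, an energy here is an electronic energy at B3LYP-D3(BJ)/def2-SVP in the gas phase, and a barrier is counted from the complex of the two partners.

We start at the top of the climb. In the calculation, the transition state comes at 18% of the stretch of the path in which the bonds change. Its character is given directly: judged by how far the bond changes have come, the transition state is early. For the two new bonds there, C1-C6 and N2-C3 are about equally far along at the transition state.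

Now the height. The path's own level has a barrier in electronic energy above the complex of the two partners at B3LYP-D3(BJ)/def2-SVP in the gas phase that comes to 7.1 kcal/mol. A single-point energy on that geometry yields a barrier in electronic energy above the complex of the two partners at ωB97M-V/def2-TZVP//B3LYP-D3(BJ)/def2-SVP in the gas phase that comes to 8.3 kcal/mol.

We walk on toward the product and stop a short way past the top. The things to look at are the two gaps between the partners, one at the chlorine-bearing carbon and one at the phenyl-bearing nitrogen, and the energy that goes with them. Here, 26% into the stretch of the path in which the bonds change, the electronic energy at B3LYP-D3(BJ)/def2-SVP in the gas phase stands at 6.6 kcal/mol above the complex of the two partners; C1-C6 is 2.26 Å long (bond order 0.26), N2-C3 is 2.51 Å long (0.19).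

Does the change come in separate episodes? The computed path says that along the path the bonds change in one stage.

Each new bond also has its own midpoint. For the carbon-carbon bond, C1-C6 is half changed at 46% of the stretch of the path in which the bonds change. For the nitrogen-carbon bond, N2-C3 is half changed at 59% of that stretch.

Our second stop lies beyond both of these marks. We look at the same two distances and their bond orders again, and at where the energy now stands against the complex. At this stop, 76% into the stretch of the path in which the bonds change, the electronic energy at B3LYP-D3(BJ)/def2-SVP in the gas phase stands at 48.4 kcal/mol below the complex of the two partners; C1-C6 is 1.56 Å long (bond order 1.04), N2-C3 is 1.77 Å long (0.89).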